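`C[C:4](=[CH:1][CH-:9][N+:10](c1cc(F)cc(F)c1)=[CH2:5])[CH3:8]>>C[C:4](/[CH:1]=[CH:9]\[N:10](c1cc(F)cc(F)c1)[CH3:5])=[CH2:8]`

`C[C:4](=[CH:1][CH-:9][N+:10](c1ccc([N+](=O)[O-])cc1)=[CH2:5])[CH3:8]>>C[C:4](/[CH:1]=[CH:9]\[N:10](c1ccc([N+](=O)[O-])cc1)[CH3:5])=[CH2:8]`

The pair shown is made of two reactions of a single class: each time, from left to right as drawn, a [1,6] shift of hydrogen from a methyl group, cis to the dipole on the far carbon of the vinyl group, to the methylene end of a vinyl azomethine ylide, giving an N-methyl-1-aminodiene.

Both the 3,5-difluorophenyl member and the 4-nitrophenyl member have the same chain of named atoms, C8, C4, C1, C9, N10 and C5, with the former H8 as the hydrogen whose bonds change. On the left-hand side of each reaction stands a molecule with separated formal charges: N10 carries the positive charge and is double-bonded to the methylene carbon C5, C9 carries the negative charge, and C1 is double-bonded to C4, which bears two methyl groups, one of them C8 with H8 on it. On the right-hand side stands an uncharged aminodiene, with C5 as a methyl group on N10 and C8 as a methylene end on C4. The H8-C5 bond forms and the H8-C8 bond breaks. C8-C4 rises to a double bond, and C1-C9 rises to a double bond. C4-C1 drops to a single bond, and N10-C5 drops to a single bond.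

The one group that is changed is the aryl ring on N10. In the 3,5-difluorophenyl member the two fluorine atoms stand meta to the ring carbon bonded to N10; in the 4-nitrophenyl member the nitro group stands para to that carbon. On both sides of each reaction the ring sits directly on N10, an atom whose bond to C5 changes. The fluorine atoms and the nitro group stand further off, on the ring.

A difference of 1.0 kcal/mol or less is too close to call; above that, the lower reaction energy is the more negative or less positive one; what is compared throughout is the electronic reaction energy at B3LYP-D3(BJ)/def2-SVP; either member's reaction energy is a difference between the reactant and the product, each at its lowest located minimum: right-hand side less left-hand side; the four numbers rest on the structures optimised in the gas phase.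

In the gas phase the 3,5-difluorophenyl member shows a reaction energy of -27.0 kcal/mol, the 4-nitrophenyl member one of -28.4 kcal/mol, so that the 4-nitrophenyl member lies 1.4 kcal/mol lower.

Taken in a conductor-like polarizable continuum model of acetonitrile, the reaction energy is -27.3 kcal/mol in the 3,5-difluorophenyl member's case and -29.7 kcal/mol in the 4-nitrophenyl member's; the difference comes to 2.4 kcal/mol, and the lower value belongs to the 4-nitrophenyl member.

The difference, the 4-nitrophenyl member's reaction energy less the 3,5-difluorophenyl member's, is what a formal exchange would cost or give: the 4-nitrophenyl member's reaction forwards together with the 3,5-difluorophenyl member's backwards.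

Between the gas phase and the conductor-like model of acetonitrile the shifts in reaction energy are -0.3 kcal/mol for the 3,5-difluorophenyl member, -1.3 kcal/mol for the 4-nitrophenyl member; with its sign, the difference is -1.4 kcal/mol before and -2.4 kcal/mol after the change, 1.0 kcal/mol apart.

From 63 reactions of this class 58 pairs were formed and counted: by size, reaction energies shift by 0.8 kcal/mol in the median and differences change by 1.3 kcal/mol; eight in ten differences change by no more than 2.0 kcal/mol; of 51 pairs with a lower member in the gas phase, that member is still the lower in the conductor-like model of acetonitrile in 51, the other one in none, and the call is too close in none; this pair was itself counted for the class.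

For a pair of the class that was not counted, no correction is applied: the difference in the gas phase is taken over in the conductor-like model of acetonitrile, and eight times out of ten that misses by 2.0 kcal/mol or less; the lower member stays the lower in 51 of 51 pairs that can be ranked; here the difference is no steadier than a single reaction energy, whose median shift is 0.8 kcal/mol against 1.3 kcal/mol; what is measured is the change of medium, not the error of the continuum model.

In this pair the difference changes by 1.0 kcal/mol, within the rule's 2.0 kcal/mol; and the 4-nitrophenyl member keeps the lower reaction energy from the gas phase to the conductor-like model of acetonitrile.

How often such an estimate holds was counted on some computed cases of the class; for further cases it may hold less often.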